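Bonds to make and break in `C[C@@H:6](c1c(F)c(F)c(F)c(F)c1F)[c:4]1[n:3][o:9][c:7](=O)[o:8]1>>C[C@@H:6](c1c(F)c(F)c(F)c(F)c1F)[N:3]=[C:4]=[O:8].O=[C:7]=[O:9]`: C6-N3 is new, and C6-C4, N3-O9 and C7-O8 are gone.

The step drawn here, read from left to right, is a loss of carbon dioxide from a dioxazolone to an isocyanate (the Lossen type).

The left side is a single molecule, with no second reagent and no formal charge anywhere. It has two rings, a pentafluorophenyl ring and a five-membered ring of two carbons, two oxygens and one nitrogen, and a saturated carbon bearing a methyl group and a hydrogen links them. Going round the five-membered ring from C4, the atoms are N3, O9, C7 and O8, and O8 is bonded back to C4. C7 also carries a carbonyl oxygen outside the ring, and that oxygen has no label.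

Breaking N3-O9 and C7-O8 cuts the ring into two fragments: N3, C4 and O8 in one, C7 and O9 in the other. The right side accordingly holds two molecules. One is the isocyanate, where N3 is double-bonded to C4 and C4-O8 rises to a double bond. The other is carbon dioxide, made of C7, O9 and the unlabelled carbonyl oxygen, and here O9-C7 rises to a double bond.

C6, the linking carbon, is a stereocentre that exchanges C4 for N3 as a partner. As drawn, N3 takes the place of C4 there, and the configuration at C6 is unchanged.

Both reaction energies are differences between the separate, relaxed molecules of the two sides, product side less reactant side; a single level serves throughout, B3LYP-D3(BJ)/def2-SVP in the gas phase, for geometries and harmonic frequencies too; the class is one in which one molecule becomes two; each species counts as an ideal gas at 1 atm, 298.15 K.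

The correction of this step is -13.8 kcal/mol: its reaction energy is -40.4 kcal/mol in electronic energy and -54.2 kcal/mol in free energy.

One molecule ends as two, so vibration has turned into free motion: the entropy term alone comes to -12.6 kcal/mol; the remaining -1.2 kcal/mol of the correction comes from zero-point energy and thermal enthalpy.

Class aside, over 8,144 computed steps in which one molecule becomes two, none larger than 24 non-hydrogen atoms, the correction has a median of -15.1 kcal/mol, and four in five lie between -17.1 kcal/mol and -13.3 kcal/mol; without a class to go by, the estimate is the electronic reaction energy less 15.1 kcal/mol, give or take 2.0 kcal/mol. That margin comes from the steps counted, most of which lose a small molecule, and does not hold for every class: many steps that split a molecule take off about 18 kcal/mol.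

Set apart as this class, 256 counted steps show a median correction of -14.1 kcal/mol, with -14.6 kcal/mol to -13.7 kcal/mol for four in five; this step lies inside that range.

For a further step of the class: take 14.1 kcal/mol off its electronic reaction energy to obtain the one in free energy; margin 0.5 kcal/mol (how far that range reaches from its median); neither margin says how accurate a reaction energy is at this level: each measures the spread of the correction.

Worked on this step, the rule by the count of molecules gives -55.5 kcal/mol; computed: -54.2 kcal/mol; 1.3 kcal/mol apart, inside the count's margin of 2.0 kcal/mol.

The class's rule, worked likewise: -40.4 kcal/mol less 14.1 kcal/mol gives -54.5 kcal/mol, 0.3 kcal/mol from the computed -54.2 kcal/mol, inside the class's margin of 0.5 kcal/mol; on this step the class's rule is the closer of the two.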